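What can be known about this step from its drawing alone? The drawing is `CC1(CCCC(C)=C1/C=C/[C@@H]([N:7]1CCc2c(C1)ccc(C=O)c2)C)C.C[CH2:8][Br:4]>>CC1=C(/C=C/[C@H](C)[N@@+:7]2([CH2:8]C)CCc3cc(C=O)ccc3C2)C(C)(C)CCC1.[Br-:4]`. The forecaster thought of two neutral partners that would have to become a separated pair of ions. The drawing shows a substitution of halide by a tertiary amine. In the drawing, N7-C8 forms and C8-Br4 breaks.

What should decide the height of the barrier? The forecaster pictured the lone pair on N7 attacking C8 from the back, with bromide leaving in the same act. It reasoned that the growing charges would find support only within the developing ion pair. It expected N7 to be a reasonably good nucleophile, with a benzylic arm, a ring methylene and a branched allylic carbon on it. The forecaster judged that the secondary carbon next to N7 would hinder the approach. It also reasoned that the methyl group on C8 would hinder attack from the back. Both effects should add to the barrier. The large polarisable substrate should help somewhat by stabilising the developing charge. The forecaster judged that the formyl group would withdraw only weakly from N7. Bromide was thought to be a good leaving group.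

And the geometry? The forecaster expected C8-Br4 to be clearly stretched at the saddle point, reflecting ionisation of that bond. N7-C8 should remain somewhat longer there than its final value, with the hindered approach keeping the nitrogen a little farther away.

What has to be settled now is how high the barrier stands. The neural network potential OrbMol v2 provided both geometries and energies. Here, counting starts at the complex of both partners, with gas-phase electronic energy, if nothing else is said. The calculation answers with a 28.3 kcal/mol barrier. The blind guess of 23.0 kcal/mol for the barrier came out 5.3 kcal/mol too low. The barrier comes from a single starting conformer.

How far have the two bonds changed at the transition state? GFN2-xTB gave charges and Wiberg bond orders. The saddle point carries N7-C8 with a bond order of 0.32 at the transition state and C8-Br4 with a bond order of 0.55.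

What about the distances themselves? The bond to bromine needs a reference, and the reactant side supplies a C8-Br4 distance of 1.95 Å in the path's first minimum. The computed saddle point shows C8-Br4 at 2.53 Å in the transition structure. The guess of 2.55 Å for C8-Br4 ended up 0.02 Å too long.

The forming bond needs a reference as well, and the product side supplies an N7-C8 distance of 1.52 Å at the path's end. The saddle point itself shows N7-C8 of length 2.05 Å in the transition state. The guess of 2.08 Å for N7-C8 lay 0.03 Å too long. The potential aims to copy ωB97M-V in def2-TZVPD.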